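In `C=C[CH:7]=[CH2:3]` C7 bears a vinyl group and one hydrogen and is double-bonded to the methylene carbon C3, while in `C=[CH:1][OH:4]` C1 bears the hydroxyl oxygen O4 and one hydrogen and is double-bonded to a methylene group. The reaction as a whole is `C=C[CH:7]=[CH2:3].C=[CH:1][OH:4]>>C=C[CH:7]([CH2:3][OH:4])[CH:1]=C`. Sorted by what happens to the bonds, this step stands with steps that start from two molecules, from a public data set, recomputed alike, in which likewise a carbon-carbon bond forms, a carbon-oxygen bond forms, a carbon-oxygen bond breaks and a carbon-carbon double bond becomes a single bond. The sorting looks at the changing bonds and at which of them share an atom, at nothing beyond in the molecules; the members hold up to 10 non-hydrogen atoms. The diene is butadiene, and C7-C3 is one of its two terminal double bonds. The other molecule is vinyl alcohol, an enol whose oxygen O4 stands directly on the doubly bonded carbon C1 and carries one hydrogen. The bond O4-C1 breaks, which parts the hydroxyl group from the vinyl fragment of the enol. The new bond C1-C7 attaches that vinyl fragment to the diene, the new bond O4-C3 attaches the hydroxyl group to the methylene carbon, and C7-C3 drops to a single bond. At the saddle point C1, C7, C3 and O4 form a ring of four atoms. In the product C7 is a saturated carbon bearing two vinyl groups, one hydrogen and a hydroxymethyl group, whose carbon is C3. Counted from the separated molecules: electronic energies, gas phase, geometries from B3LYP-D3(BJ)/def2-SVP throughout. This step's barrier reads 73.6 kcal/mol at B3LYP/def2-SVP and 68.9 kcal/mol at B3LYP-D3(BJ)/def2-SVP, a move by -4.7 kcal/mol. Eight of ten of the 179 steps of its class computed alike show a move between -8.1 kcal/mol and -5.2 kcal/mol, with a median of -6.4 kcal/mol: this step lies over the upper end of that span. What to allow for on a next step of this class computed alike: 1.7 kcal/mol around the barrier at B3LYP/def2-SVP with the class's median added, as in eight of ten or more of these steps. Taken as it is, this step's barrier at B3LYP/def2-SVP misses the one at B3LYP-D3(BJ)/def2-SVP by 4.7 kcal/mol; with the median added it reads 67.2 kcal/mol and misses by 1.7 kcal/mol: within the allowance; the allowance is the greater distance from the median to an end of the span, so a step past the end nearer the median may still lie within it. This step is itself among the 179 steps counted.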